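Let us start at the board with what the forecaster had in front of it: the structures, the bonds that change, the level and the medium. It had no distance, no energy and no charge from the calculation. We begin from the same place, with the step as drawn: `C[n:4]1[n:3][n:9][c:8](-c2ccc(-c3ncco3)cc2)[n:6]1>>C[N-:4][N+:6]#[C:8]c1ccc(-c2ncco2)cc1.[N:3]#[N:9]`.

The step drawn here, read from left to right, is a loss of dinitrogen from a 2,5-disubstituted tetrazole to a nitrile imine.

We walk around the ring: N4, N3, N9, C8, N6, and back to N4. That makes a five-membered ring of four nitrogens and one carbon. N4 carries the methyl group. C8 carries a benzene ring, and at the para position of that ring stands an oxazole. The bonds that break are C8-N9 and N4-N3. N3 and N9 leave joined to each other as dinitrogen. N4, N6 and C8 stay behind as a chain, with the methyl group at one end and the aryl ring at the other, and the drawing puts a negative charge on N4 and a positive charge on N6.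

So what did the forecaster make of this? The forecaster reasoned that the stabilised ring would have to be given up. It judged that the nitrile imine would be a high-energy species. It concluded that the step would be clearly uphill. From that the forecaster inferred a figure for the barrier.

On the lengths, the forecaster reasoned, mistakenly, that the carbon-nitrogen bonds of the ring would be weaker than the nitrogen-nitrogen bond next to the substituted nitrogen; in such a tetrazole that nitrogen-nitrogen bond is the weaker. It argued that the growing triple bond of dinitrogen would pull N9 away from C8 first. It expected C8-N9 to be stretched further than N4-N3 at the transition state.

On the look of that structure, the forecaster reasoned that much of the ring would have to be dismantled before dinitrogen formed. It expected a transition state lying late on the path, closer to the products than to the reactant.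

Now we turn to the calculation. Before any energy goes on the board: barriers are counted from the minimum at the reactant end of the path; unless something else is named they are given in electronic energy with zero-point energy, in the gas phase, at B3LYP-D3(BJ)/def2-SVP. The path has a single stage, and the saddle point on it carries a single imaginary frequency of 407i cm-1. For the balance of the whole step the calculation places a 20.1 kcal/mol reaction energy in electronic energy with zero-point energy between the minima at the two ends of the path at B3LYP-D3(BJ)/def2-SVP in the gas phase. For the climb itself it arrives at a barrier in electronic energy with zero-point energy above the minimum at the reactant end of the path at B3LYP-D3(BJ)/def2-SVP in the gas phase that comes to 40.0 kcal/mol. The blind forecast of 37.0 kcal/mol for the barrier in electronic energy with zero-point energy above the minimum at the reactant end of the path at B3LYP-D3(BJ)/def2-SVP in the gas phase came out 3.0 kcal/mol too low.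

Next we go to the geometry, bond by bond. Take the carbon-nitrogen bond that breaks: the path runs from a C8-N9 distance of 1.36 Å at the reactant end of the path to a C8-N9 distance of 1.83 Å at the transition state. The forecast of 2.05 Å for C8-N9 came out 0.22 Å too long.

The nitrogen-nitrogen bond that breaks goes from an N4-N3 distance of 1.33 Å at the reactant end of the path to an N4-N3 distance of 2.17 Å at the transition state. The forecast of 1.85 Å for N4-N3 came out 0.32 Å too short.

Distances alone leave the electrons out, so we add them to the board. The charges are IAO charges and the bond orders are of Wiberg's kind, in the IAO basis. Two ring atoms are worth comparing at the reactant end of the path and at the transition state. The path takes us from N4 with a charge of 0.15 e at the reactant end of the path to N4 with a charge of -0.17 e at the transition state. The other runs from N9 with a charge of -0.22 e at the reactant end of the path to N9 with a charge of -0.06 e at the transition state.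

Now we look at the bonds in the saddle structure. The bond order of C8-N9 at the transition state, 0.50, is larger than that of N4-N3, 0.32. The two bonds that end as triple bonds in the drawing appear as C8-N6 with a bond order of 1.84 at the transition state and N3-N9 with a bond order of 2.53. What does the motion across the saddle involve? Of the stretching of the two breaking bonds in the imaginary mode, C8-N9 makes up 81%, and of the stretching of the two breaking bonds in the imaginary mode, N4-N3 makes up 19%.

How far along the way does this structure stand? C8-N9 has covered 63% of the way to its product bond order at the transition state, and N4-N3 has covered 75% of the way to its product bond order. On average the two breaking bonds stand at 69% of their change in bond order. The blind forecast that the transition state would be late holds: the saddle point is late.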